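`C[C:9]#[N+:7][CH2-:2].CC[C:3]#[CH:6]>>CC[C:3]1=[CH:6][CH2:2][N:7]=[C:9]1C`

`C[C:9]#[N+:7][CH2-:2].c1ccc([C:3]#[CH:6])nc1>>C[C:9]1=[N:7][CH2:2][CH:6]=[C:3]1c1ccccn1`

One class holds both reactions shown: taken from left to right as drawn, either one is a 1,3-dipolar cycloaddition of a nitrile ylide to an alkyne.

The single change between the two drawings sits on C3: an ethyl group in the ethyl member, a 2-pyridyl group in the 2-pyridyl member. The left-hand side of each reaction holds two molecules. One is the nitrile ylide, the same in both members: a chain of C2, N7 and C9 with a methyl group on C9, a carbon-nitrogen triple bond, a formal negative charge on the methylene carbon C2 and a formal positive charge on N7. The other is a terminal alkyne, with C3 triple-bonded to C6 and a hydrogen on C6. The right-hand side holds one neutral molecule, a five-membered ring of C3, C6, C2, N7 and C9. Two bonds form, the same two in both members: C9-C3 and C2-C6. None breaks. C3-C6 drops to a double bond, and the ylide's carbon-nitrogen triple bond is a double bond in the ring, so the formal charges are gone. The changed group stands directly on C3 on each side, on an alkyne carbon at the left and on a ring carbon at the right, and C3 is one end of the new bond C9-C3. The 2-pyridyl group is joined through the ring carbon beside its nitrogen, two bonds from C3.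

Which member has the lower, that is the more negative, reaction energy is said only for differences above 1.0 kcal/mol; both reaction energies are defined alike: the difference between the separate, relaxed molecules of the two sides, with the left-hand side subtracted; reactants and products keep the structures optimised at B3LYP-D3(BJ)/def2-SVP, at whichever level their energy is computed; the four reaction energies are electronic energies, computed for the gas phase.

At B3LYP-D3(BJ)/def2-SVP the ethyl member shows a reaction energy of -93.1 kcal/mol, the 2-pyridyl member one of -96.1 kcal/mol: the 2-pyridyl member is lower in reaction energy by 3.0 kcal/mol.

For the reaction energy at B3LYP-D3(BJ)/def2-TZVP the calculation returns -87.6 kcal/mol for the ethyl member and -90.0 kcal/mol for the 2-pyridyl member, so that the 2-pyridyl member lies 2.4 kcal/mol lower.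

The difference, the 2-pyridyl member's reaction energy less the ethyl member's, is what a formal exchange would cost or give: the 2-pyridyl member's reaction forwards together with the ethyl member's backwards.

From B3LYP-D3(BJ)/def2-SVP to B3LYP-D3(BJ)/def2-TZVP, +5.5 kcal/mol is the shift of the ethyl member's reaction energy and +6.1 kcal/mol that of the 2-pyridyl member's: the difference goes from -3.0 kcal/mol to -2.4 kcal/mol, a change of 0.6 kcal/mol.

Within the class (330 counted pairs from 305 reactions), the median shift of a reaction energy is 5.7 kcal/mol in size, the median change of a difference 0.3 kcal/mol; eight in ten differences change by 0.6 kcal/mol or less; 193 pairs can be ranked at B3LYP-D3(BJ)/def2-SVP, and at B3LYP-D3(BJ)/def2-TZVP the ranking is unchanged in 174, reversed in none and lost, as too close, in 19; this pair is one of the pairs counted for the class.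

If a further pair from the class is to be judged, the difference at B3LYP-D3(BJ)/def2-SVP is kept as the estimate at B3LYP-D3(BJ)/def2-TZVP, with 0.6 kcal/mol either way covering eight cases out of ten; the ranking is kept in 174 of 193 ranked pairs; a difference changes by 0.3 kcal/mol in the median, a reaction energy on its own shifts by 5.7 kcal/mol: at least twice as much; the counts compare one setting with the other and give no verdict on either level.

Held against that rule, this pair's difference changes by 0.6 kcal/mol, within the rule's 0.6 kcal/mol; the 2-pyridyl member stays the lower member, at B3LYP-D3(BJ)/def2-SVP and at B3LYP-D3(BJ)/def2-TZVP.

How often such an estimate holds was counted on some computed cases of the class; for further cases it may hold less often.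

The reaction energies are better taken from ωB97M-V/def2-TZVP, which on the same geometries gives -96.4 kcal/mol for the ethyl member and -99.1 kcal/mol for the 2-pyridyl member.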